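`C[C:7]1=[C:3](c2cccc(F)c2)[CH2:4][O:9][S@@:1](=O)[CH2:2]1>>C[C:7]([C:3](c1cccc(F)c1)=[CH2:4])=[CH2:2].O=[S:1]=[O:9]`

`COC(=O)[C:3]1=[C:7](C)[CH2:2][S@@:1](=O)[O:9][CH2:4]1>>COC(=O)[C:3]([C:7](C)=[CH2:2])=[CH2:4].O=[S:1]=[O:9]`

Each of the two reactions drawn here, read from left to right, is a retro-hetero-Diels-Alder loss of sulfur dioxide from a sultine to a diene.

The 3-fluorophenyl member and the methoxycarbonyl member share one six-membered ring, which runs S1, C2, C7, C3, C4, O9 and closes through the O9-S1 bond. In each, S1 carries an oxygen outside the ring and is bonded to the methylene carbon C2, while O9 is bonded to the methylene carbon C4. C7 and C3 are joined by the ring's double bond, and C7 carries a methyl group. Each reaction breaks the same two bonds, C2-S1 and C4-O9. In the same step, C2-C7 rises to a double bond, C3-C4 rises to a double bond, O9-S1 rises to a double bond, and C7-C3 drops to a single bond. The one group that is changed stands on C3: a benzene ring bearing one fluorine in the 3-fluorophenyl member, and an ester group attached through its carbonyl carbon in the methoxycarbonyl member. C3 neither gains nor loses a neighbour in the drawing, and it stands directly next to C4, the carbon that parts from O9. S1 leaves with its two oxygens as sulfur dioxide. The four carbons C2, C7, C3 and C4 remain as the diene, with both substituents in place.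

The energies at both levels rest on the geometries optimised at B3LYP-D3(BJ)/def2-SVP; gaps of 1.0 kcal/mol or less are left uncalled; electronic energy and the gas phase apply to every barrier here; both members' barriers are counted from the reactant at its lowest located minimum.

At B3LYP/def2-SVP one finds a barrier of 19.9 kcal/mol for the 3-fluorophenyl member and of 18.5 kcal/mol for the methoxycarbonyl member, a gap of 1.4 kcal/mol with the methoxycarbonyl member as the lower.

At B3LYP-D3(BJ)/def2-SVP, the 3-fluorophenyl member has a barrier of 17.9 kcal/mol and the methoxycarbonyl member one of 17.4 kcal/mol, a gap of 0.5 kcal/mol: too close to call.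

Between B3LYP/def2-SVP and B3LYP-D3(BJ)/def2-SVP the two barriers move by -2.0 kcal/mol (the 3-fluorophenyl member) and -1.1 kcal/mol (the methoxycarbonyl member); the gap between the two, counted as the methoxycarbonyl member's barrier less the 3-fluorophenyl member's, changes from -1.4 kcal/mol to -0.5 kcal/mol, by 0.9 kcal/mol.

With 289 pairs of 249 reactions of this class counted, a single barrier moves by a median of 0.5 kcal/mol, the gap of a pair by a median of 0.2 kcal/mol, signs left aside; eight of ten gaps stay within 0.7 kcal/mol; 155 of the pairs have a gap that is called at B3LYP/def2-SVP: at B3LYP-D3(BJ)/def2-SVP the order is kept in 135 of these, turned round in none and too close to call in 20; this pair is among those counted.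

For a further pair of this class, the gap at B3LYP/def2-SVP stands for the gap at B3LYP-D3(BJ)/def2-SVP, give or take 0.7 kcal/mol in eight cases of ten; a barrier by itself moves by 0.5 kcal/mol in the median, at least twice as far as a gap (0.2 kcal/mol); the 0.7 kcal/mol comes from the spread of the gaps' moves and says nothing of the error of either level.

Here the gap moves by 0.9 kcal/mol, which is beyond the allowance of 0.7 kcal/mol; the methoxycarbonyl member has the lower barrier at B3LYP/def2-SVP; at B3LYP-D3(BJ)/def2-SVP the two are too close to call.

How often such an estimate holds was counted on some computed cases of the class; for further cases it may hold less often.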